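Bonds to make and bonds to break, by their atom labels, can all be read from this drawing: `COC(=O)Cc1cccc[n:1]1.C[C:6](=[O:5])[O:7][OH:3]>>COC(=O)Cc1cccc[n+:1]1[O-:3].C[C:6]([OH:5])=[O:7]`. The step drawn here, read from left to right, is an oxidation of a pyridine at nitrogen to its N-oxide by a peracid.

N1-O3 forms and H3-O5 forms; O3-H3 breaks and O3-O7 breaks. Two molecules stand on the left. One is a pyridine ring with a side chain on a ring carbon next to N1: a methylene group that carries a methyl ester group. The other is peracetic acid, in which C6 bears a methyl group, a double bond to O5 and a single bond to O7, and O7 is joined to O3, which holds H3. Two molecules stand on the right as well. One is the pyridine with O3 attached to N1, drawn with a formal plus charge on N1 and a formal minus charge on O3. The other is acetic acid. O3 passes from O7 to N1, and H3 passes from O3 to O5. In the product, N1 is the one bonded partner of O3. At C6, O7-C6 rises to a double bond and C6-O5 drops to a single bond, and O5 now carries the former H3 as the hydroxyl hydrogen of the acid. The ring neighbours of N1 are a carbon bearing a hydrogen and the carbon bearing the side chain.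

Both levels are run on one set of geometries, from B3LYP-D3(BJ)/def2-SVP; reaction energies are differences between the separate, relaxed molecules of the two sides; electronic energies in the gas phase are used throughout. At B3LYP-D3(BJ)/def2-SVP this step's reaction energy is -28.5 kcal/mol; at ωB97M-V/def2-TZVP it is -24.5 kcal/mol; that is a shift of +4.0 kcal/mol. Within the class, over 58 counted steps, the median shift is +4.1 kcal/mol and eight of ten fall between +3.8 kcal/mol and +5.0 kcal/mol; this step, one of those counted, lies inside that span. For a further step of this class, the class's rule gives that step's reaction energy at ωB97M-V/def2-TZVP as the one at B3LYP-D3(BJ)/def2-SVP plus 4.1 kcal/mol, allowing 0.9 kcal/mol (how far that span reaches from its median); it is the shift's spread that the margin measures: how near either level comes to the true value is another matter. On this step: -28.5 kcal/mol plus 4.1 kcal/mol gives -24.4 kcal/mol; the value computed at ωB97M-V/def2-TZVP is -24.5 kcal/mol; the difference, 0.1 kcal/mol, is inside the margin.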